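The question: starting from the structures, which bonds change in this step, in what sequence, and at what cost in energy? In the alkene `COC[C:9](C(=O)OC)=[CH2:7]`, C9 carries an ester group and a methoxymethyl group, and C7 is the methylene end of the double bond. In the peracid `C[C:4](=[O:8])[O:2][OH:10]`, O10 carries H10 and is bonded to O2, and O2 is bonded to C4, which also bears a methyl group and the carbonyl oxygen O8. The step as drawn is `COC[C:9](C(=O)OC)=[CH2:7].C[C:4](=[O:8])[O:2][OH:10]>>COC[C@:9]1(C(=O)OC)[CH2:7][O:10]1.C[C:4]([OH:8])=[O:2]`.

As drawn, from left to right, this step is an epoxidation of an alkene by a peracid (the Prilezhaev reaction).

Three bonds form: C7-O10, C9-O10 and H10-O8. Two break: O10-H10 and O10-O2. As drawn, C7-C9 drops to a single bond, C4-O8 drops to a single bond and O2-C4 rises to a double bond.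

The forecaster reasoned that the ester group on C9 would make the double bond a poorer nucleophile toward the electrophilic oxygen, and it expected a barrier raised by that. The forecaster thought the methoxymethyl group too weak a donor to make up for this. The forecaster argued that O10-O2 would have to weaken before O10 could engage the deactivated alkene, so that O10-O2 should change before C9-O10. The forecaster judged that a deactivated alkene would put the transition state at the centre of the path. It pictured the whole event with its proton transfer as one continuous stage.

The setting, unless another is named: electronic energy, B3LYP-D3(BJ)/def2-SVP, the gas phase, with a barrier measured from the complex of the two partners. By bond order is meant the Wiberg bond order in the IAO basis, by charge the IAO charge.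

Start with the bonds around O10: the point at 27% of the stretch of the path in which the bonds change has an electronic energy at B3LYP-D3(BJ)/def2-SVP in the gas phase of 22.0 kcal/mol above the complex of the two partners, with 2.10 Å for C7-O10 (bond order 0.21), 2.29 Å for C9-O10 (0.14), 1.67 Å for H10-O8 (0.13), 1.00 Å for O10-H10 (0.73), 1.69 Å for O10-O2 (0.70).

Where does the transition state lie? The transition state lies at 42% of the stretch of the path in which the bonds change. The blind forecast that the transition state would be central does not hold: the several forming and breaking bonds have made 30% of their change in bond order at the transition state, on average: by that measure (under 40% early, over 60% late) it is early; where it lies on the way, in per cent of the stretch, is another measure.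

How high is that transition state? The calculation gives a barrier of 32.7 kcal/mol at ωB97M-V/def2-TZVP//B3LYP-D3(BJ)/def2-SVP in the gas phase, in electronic energy, above the complex of the two partners, beside a barrier of 24.8 kcal/mol at B3LYP-D3(BJ)/def2-SVP in the gas phase, in electronic energy, above the complex of the two partners. The blind forecast of 22.0 kcal/mol for the barrier in electronic energy above the complex of the two partners at B3LYP-D3(BJ)/def2-SVP in the gas phase lies 2.8 kcal/mol under the calculated value.

Do the bonds change together or one after the other? Along the path O10-O2 changes before O10-H10, and along the path H10-O8 and O10-H10 change together. For the two bonds at O10 that involve O2 and C9, O10-O2 has made half of its change by 43% of the stretch of the path in which the bonds change, and C9-O10 has made half of its change by 66% of that stretch. On the sequence of this pair: the blind forecast that O10-O2 would change before C9-O10 along the path holds: along the path O10-O2 changes before C9-O10. Regarding the shape of the path as a whole, the forecast that the path would run in one stage holds: the path has a single stage.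

Turn then to H10-O8 and O10-H10: the point at 97% of the stretch of the path in which the bonds change has an electronic energy at B3LYP-D3(BJ)/def2-SVP in the gas phase of 21.1 kcal/mol below the complex of the two partners, with 1.43 Å for C7-O10 (bond order 0.93), 1.68 Å for C9-O10 (0.77), 1.00 Å for H10-O8 (0.70), 1.62 Å for O10-H10 (0.14), 2.32 Å for O10-O2 (0.03).

From the point at 97% of that stretch the energy has 24.8 kcal/mol yet to fall to the minimum at the product end of the path. The step has a reaction energy of -45.9 kcal/mol at B3LYP-D3(BJ)/def2-SVP in the gas phase, in electronic energy, between the minima at the two ends of the path.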